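`C=C[N:1]=[N+:7]=[N-:5].Brc1ccc([C:8]#[CH:4])cc1`

Read the groups first. N1, the substituted azide nitrogen, carries the vinyl group; C8, the inner alkyne carbon, carries the para-bromophenyl ring; C4, the terminal alkyne carbon, carries one hydrogen. As drawn: `C=C[N:1]=[N+:7]=[N-:5].Brc1ccc([C:8]#[CH:4])cc1>>C=C[n:1]1[n:7][n:5][cH:4][c:8]1-c1ccc(Br)cc1`. As drawn, from left to right, this step is a 1,3-dipolar cycloaddition of an azide to an alkyne. Two bonds form, N1-C8 and N5-C4. The new five-membered ring runs N1, N7, N5, C4, C8, with the vinyl group and the aryl ring on adjacent ring atoms.

Now what someone with the structures alone would say. The forecaster reasoned that the step would be sluggish with no metal catalyst. It expected repulsion between the vinyl group and the bromophenyl ring to raise the barrier. The vinyl group should slightly reduce the azide's reactivity as a dipole. The bromophenyl group should do little to activate the triple bond. The forecaster concluded that the barrier should lie a little above the generic value for this class of step. For the reaction energy, the forecaster reasoned that trading a pi bond of the alkyne and a pi bond of the azide for two sigma bonds would be strongly exothermic, and that closing the triazole ring would add to it. It expected the substituents to have small effects on that energy.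

Time for the calculation. Here the level is ωB97M-V/def2-TZVP//B3LYP-D3(BJ)/def2-SVP in the gas phase, energies are told in electronic energy and a barrier is measured from the separated molecules, save where something else is named. The saddle point has a barrier that comes to 19.9 kcal/mol above the separated molecules, in electronic energy at ωB97M-V/def2-TZVP//B3LYP-D3(BJ)/def2-SVP in the gas phase. On that height, the blind forecast of 26.5 kcal/mol for the barrier in electronic energy above the separated molecules at ωB97M-V/def2-TZVP//B3LYP-D3(BJ)/def2-SVP in the gas phase came out 6.6 kcal/mol too high.

The two partners also form a complex, and the count can start there. Counting from that complex gives a barrier that comes to 24.4 kcal/mol above the complex of the two partners, in electronic energy at ωB97M-V/def2-TZVP//B3LYP-D3(BJ)/def2-SVP in the gas phase. Counted from the complex of the two partners the barrier in electronic energy at B3LYP-D3(BJ)/def2-SVP in the gas phase is 5.8 kcal/mol higher than counted from the separated molecules. One caution: in a basis of this size each partner borrows the other's basis functions once the two are close, which lowers the complex and the transition state by a few kcal/mol against the separated molecules (basis-set superposition).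

Next question: how far does the height move when the structures stay untouched and the level changes? Keeping the structures of the saddle point and of the minima on both sides as B3LYP-D3(BJ)/def2-SVP gave them, the barrier in electronic energy above the separated molecules in the gas phase is 13.5 kcal/mol at B3LYP-D3(BJ)/def2-SVP, 18.3 kcal/mol at B3LYP/6-31G(d), 18.0 kcal/mol at M06-2X/6-31G(d), 16.4 kcal/mol at PBE0-D3(BJ)/def2-TZVP and 19.9 kcal/mol at ωB97M-V/def2-TZVP. Taking the first of these, going from B3LYP-D3(BJ)/def2-SVP to B3LYP/6-31G(d)//B3LYP-D3(BJ)/def2-SVP, in electronic energy in the gas phase, raises the barrier, counted from the separated molecules, by 4.8 kcal/mol. Next, going from B3LYP-D3(BJ)/def2-SVP to M06-2X/6-31G(d)//B3LYP-D3(BJ)/def2-SVP, in electronic energy in the gas phase, raises the barrier, counted from the separated molecules, by 4.5 kcal/mol. Then, going from B3LYP-D3(BJ)/def2-SVP to PBE0-D3(BJ)/def2-TZVP//B3LYP-D3(BJ)/def2-SVP, in electronic energy in the gas phase, raises the barrier, counted from the separated molecules, by 2.9 kcal/mol.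

Last, where the step leads. The two sides show a reaction energy of -70.6 kcal/mol between the separate, relaxed molecules of the two sides, in electronic energy at ωB97M-V/def2-TZVP//B3LYP-D3(BJ)/def2-SVP in the gas phase. As for the energy released, the blind forecast of -58.0 kcal/mol for the reaction energy in electronic energy between the separate, relaxed molecules of the two sides at ωB97M-V/def2-TZVP//B3LYP-D3(BJ)/def2-SVP in the gas phase came out 12.6 kcal/mol too high. The path shows a reaction energy of -66.1 kcal/mol between the minima at the two ends of the path, in electronic energy at ωB97M-V/def2-TZVP//B3LYP-D3(BJ)/def2-SVP in the gas phase. The geometry's level shows a reaction energy of -64.1 kcal/mol between the minima at the two ends of the path, in electronic energy at B3LYP-D3(BJ)/def2-SVP in the gas phase.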